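Read from `Br[C:9]#[N+:8][O-:5].Clc1ccc([CH:6]=[CH2:1])cc1>>Clc1ccc([C@@H:6]2[C:9](Br)=[N:8][O:5][CH2:1]2)cc1`, C9-C6 and O5-C1 are the two bonds that have to be made. No bond is broken outright: C9-N8 drops to a double bond, and C6-C1 drops to a single bond. The step drawn here, read from left to right, is a 1,3-dipolar cycloaddition of a nitrile oxide to an alkene.

The nitrile oxide `[O-:5][N+:8]#[C:9]Br` is a chain of C9, N8 and O5, with a bromine atom on C9 as its sole substituent. C9 is joined to N8 by a triple bond. N8 carries a formal positive charge, and O5, attached to N8 by a single bond, carries a formal negative charge. This molecule holds no hydrogen atom. The alkene `[CH2:1]=[CH:6]c1ccc(Cl)cc1` has two distinct ends: C6 bears one hydrogen and the benzene ring, and C1 is a methylene end with two hydrogens. Chlorine stands para to C6 on that benzene ring, at a distance of several bonds from the atoms that react.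

The labels fix which end of each partner meets which. C9 bonds to C6, the carbon bearing the ring, and O5 bonds to the methylene end C1. O5-N8 is drawn as a single bond on both sides. The product `Clc1ccc([C@H:6]2[CH2:1][O:5][N:8]=[C:9]2Br)cc1` has a new five-membered ring containing one oxygen and one nitrogen, with bromine retained on C9 and the para-chlorophenyl group on C6, which is drawn as a stereocentre; both formal charges are gone.

Barriers from the separated molecules, in electronic energy, in the gas phase, on geometries optimised at B3LYP-D3(BJ)/def2-SVP. This step's barrier is 5.2 kcal/mol at B3LYP-D3(BJ)/def2-SVP and 9.6 kcal/mol at ωB97M-V/def2-TZVP: it moves by +4.4 kcal/mol. Eight of ten of the 1,453 steps of its class computed alike show a move between +3.8 kcal/mol and +5.7 kcal/mol, with a median of +4.9 kcal/mol: this step lies inside that span. For a next step of this class computed alike: add the class's median to the barrier at B3LYP-D3(BJ)/def2-SVP and allow for 1.1 kcal/mol: so near the sum came to the barrier at ωB97M-V/def2-TZVP in eight of ten or more of these steps. On this step itself 5.2 kcal/mol with the median added gives 10.1 kcal/mol, 0.5 kcal/mol from the 9.6 kcal/mol at ωB97M-V/def2-TZVP: within that allowance.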